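I start with the drawing: `CC(=O)[C:9](C(C)=O)=[S+:8][O-:6].c1coc([C:4]#[CH:7])n1>>CC(=O)[C:9]1(C(C)=O)[S:8][O:6][C:4](c2ncco2)=[CH:7]1`. On the left, C9 carries two acetyl groups and a double bond to S8. S8 has the formal positive charge. O6, bonded to S8, has the formal negative charge. On the other partner, C4 and C7 are the two ends of a triple bond. C4 carries an oxazole ring, joined through the ring carbon that sits between oxygen and nitrogen. C7 carries a hydrogen.

The step drawn here, read from left to right, is a 1,3-dipolar cycloaddition of a sulfine (a thiocarbonyl oxide) to an alkyne.

I list the bonds now. C9-C7 forms. O6-C4 forms. That makes two new bonds. C9-S8 drops to a single bond. C7-C4 is triple on the left and double on the right. I walk round the new ring on the right: C9, S8, O6, C4, C7, and back to C9. The product has a five-membered ring. C9 keeps both acetyl groups and now has four single bonds. C4 keeps the oxazole ring and C7 keeps its hydrogen. The formal charges on S8 and O6 are gone on the right.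

That is all the drawing tells me. The rest needs the calculation, so I fix my terms. What follows is electronic energy at B3LYP-D3(BJ)/def2-SVP in the gas phase, with each barrier counted from the complex of the two partners, wherever nothing else is named. By bond order is meant the Wiberg bond order in the IAO basis, by charge the IAO charge.

I watch C9-C7 and O6-C4 on the climb. 25% into the stretch of the path in which the bonds change, the electronic energy at B3LYP-D3(BJ)/def2-SVP in the gas phase stands at 22.0 kcal/mol above the complex of the two partners; C9-C7 is 2.16 Å long (bond order 0.31), O6-C4 is 2.51 Å long (0.14).

Where does the transition state lie? The transition state lies at 31% of the stretch of the path in which the bonds change.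

How high is it? The calculation gives a barrier of 22.5 kcal/mol above the complex of the two partners, in electronic energy at B3LYP-D3(BJ)/def2-SVP in the gas phase. Beside that number stands a barrier of 30.3 kcal/mol above the complex of the two partners, in electronic energy at ωB97M-V/def2-TZVP//B3LYP-D3(BJ)/def2-SVP in the gas phase.

Do C9-C7 and O6-C4 change together or one after the other? Along the path C9-C7 changes before O6-C4. Along the path the bonds change in one stage.

How far have the two forming bonds come at the transition state? At the transition state the two forming bonds stand, on average, at 29% of their change in bond order; under 40% counts as early and over 60% as late, so it is early; the per cent of the stretch measures something else, the place on the way.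

I go on along the path and look at O6 and C4 again. 97% into the stretch of the path in which the bonds change, the electronic energy at B3LYP-D3(BJ)/def2-SVP in the gas phase stands at 32.7 kcal/mol below the complex of the two partners; C9-C7 is 1.54 Å long (bond order 0.97), O6-C4 is 1.45 Å long (0.97). From the point at 97% of that stretch the energy has 21.1 kcal/mol yet to fall to the minimum at the product end of the path. The step as a whole has a reaction energy of -53.8 kcal/mol between the minima at the two ends of the path, in electronic energy at B3LYP-D3(BJ)/def2-SVP in the gas phase. Oxidised sulfur needs a larger basis than def2-SVP. B3LYP-D3(BJ)/def2-SVP puts this step's reaction energy too low: on the same geometries ωB97M-V/def2-TZVP gives -47.8 kcal/mol.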